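`Clc1ccc([N:2]=[N+:3]=[N-:5])cc1.CCC[C:6]#[C:7]C`

You have two bonds to make here, N2-C7 and N5-C6, and nothing to break outright, as the drawn reaction tells you: `Clc1ccc([N:2]=[N+:3]=[N-:5])cc1.CCC[C:6]#[C:7]C>>CCC[c:6]1[n:5][n:3][n:2](-c2ccc(Cl)cc2)[c:7]1C`. What is attached to what? N2 carries the chlorophenyl group, and N5 is the far end of the nitrogen chain. On the other partner, C6 carries the propyl chain and C7 carries the methyl group. Follow the drawing across and you will see that N2-N3, N3-N5 and C7-C6 each remain as links in the product ring. As drawn, from left to right, this step is a 1,3-dipolar cycloaddition of an azide to an alkyne.

At the saddle point, the reacting atoms form a ring of five atoms. That saddle point and the minima on both sides were optimised at B3LYP-D3(BJ)/def2-SVP, and every other level you meet today is a single point on those geometries. So what are the open questions? How high is the barrier at each level, and how far does each number lie from the one at the geometry's own level?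

Let us begin where the geometries were found. The level is B3LYP-D3(BJ)/def2-SVP in the gas phase, the energies are given in electronic energy and a barrier is counted from the separated molecules, unless something else is named. On that footing, the calculation arrives at a 14.9 kcal/mol barrier at B3LYP-D3(BJ)/def2-SVP in the gas phase, in electronic energy, above the separated molecules. And the level with the same basis set? There you meet a 21.5 kcal/mol barrier at B3LYP/def2-SVP//B3LYP-D3(BJ)/def2-SVP in the gas phase, in electronic energy, above the separated molecules. Now take a level with another functional and another basis set, which brings a 23.8 kcal/mol barrier at M06-2X/def2-TZVP//B3LYP-D3(BJ)/def2-SVP in the gas phase, in electronic energy, above the separated molecules. The remaining level, again with a functional and a basis set of its own, yields a 20.2 kcal/mol barrier at ωB97X-D/6-311+G(d,p)//B3LYP-D3(BJ)/def2-SVP in the gas phase, in electronic energy, above the separated molecules.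

What about the other end of the path, the product `CCCc1nnn(-c2ccc(Cl)cc2)c1C`? Start again at the geometry's own level, with a -69.1 kcal/mol reaction energy at B3LYP-D3(BJ)/def2-SVP in the gas phase, in electronic energy, between the separate, relaxed molecules of the two sides. In the same order of levels, you next have a -60.4 kcal/mol reaction energy at B3LYP/def2-SVP//B3LYP-D3(BJ)/def2-SVP in the gas phase, in electronic energy, between the separate, relaxed molecules of the two sides. The level after that supplies a -66.0 kcal/mol reaction energy at M06-2X/def2-TZVP//B3LYP-D3(BJ)/def2-SVP in the gas phase, in electronic energy, between the separate, relaxed molecules of the two sides. Then comes a -72.1 kcal/mol reaction energy at ωB97X-D/6-311+G(d,p)//B3LYP-D3(BJ)/def2-SVP in the gas phase, in electronic energy, between the separate, relaxed molecules of the two sides.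

Now go back to the barriers and ask how far each one stands from the geometry's own level. Keep the order you have been using. With B3LYP-D3(BJ)/def2-SVP as the reference, B3LYP/def2-SVP//B3LYP-D3(BJ)/def2-SVP gives a barrier, counted from the separated molecules, that is 6.6 kcal/mol higher, in electronic energy in the gas phase. For the next level in line, with B3LYP-D3(BJ)/def2-SVP as the reference, M06-2X/def2-TZVP//B3LYP-D3(BJ)/def2-SVP gives a barrier, counted from the separated molecules, that is 8.9 kcal/mol higher, in electronic energy in the gas phase. And for the remaining one, with B3LYP-D3(BJ)/def2-SVP as the reference, ωB97X-D/6-311+G(d,p)//B3LYP-D3(BJ)/def2-SVP gives a barrier, counted from the separated molecules, that is 5.3 kcal/mol higher, in electronic energy in the gas phase.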